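`Cl/[CH:1]=[CH:8]/[CH:5]=[CH2:4].Fc1cccc(C[CH:3]=[O:2])c1`

The question is which quantity changes along with the barrier when one group on the diene of this ring closure is varied. The position that varies is C1, the diene carbon that bears the group, and the groups tried there are chloro, hydrogen, nitro, trifluoromethyl and methyl. The chloro member shows the reaction as drawn: `Cl/[CH:1]=[CH:8]/[CH:5]=[CH2:4].Fc1cccc(C[CH:3]=[O:2])c1>>Fc1cccc(C[C@H:3]2[C@@H:1](Cl)[CH:8]=[CH:5][CH2:4][O:2]2)c1`. All five members take the aldehyde `[O:2]=[CH:3]Cc1cccc(F)c1` as partner and carry the four-carbon chain C1, C8, C5, C4. Two bonds form in every member: C1-C3 forms between the diene carbon C1 and the carbonyl carbon C3, and C4-O2 forms between the methylene end C4 and the carbonyl oxygen O2. At the transition state the reacting atoms form a ring of six atoms. As drawn, C3-O2 drops to a single bond, C1-C8 and C5-C4 drop to single bonds, and C8-C5 rises to a double bond.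

The difference between the members sits on one atom. The varied group stands on C1, an atom of the new bond C1-C3, and it stays on that ring carbon in the product, next to C3. C1 lies three bonds from C4 along the chain, and the group stands on neither atom of C4-O2. C4 carries two hydrogens in every member. The atom bound to C1 sorts the members into three sets. In the hydrogen member, `[CH2:1]=[CH:8][CH:5]=[CH2:4]`, C1 is a methylene end of the chain, as C4 is. In the methyl member, `[CH2:4]=[CH:5]/[CH:8]=[CH:1]/C`, and the trifluoromethyl member, `[CH2:4]=[CH:5]/[CH:8]=[CH:1]/C(F)(F)F`, the atom on C1 is a carbon. In the chloro member it is chlorine, and in the nitro member, `C=C/C=C/[N+](=O)[O-]`, it is a nitrogen with a formal positive charge, beside an oxygen with a formal negative charge. Two things are open: how high is the barrier in each member, and which measure of the transition state goes with it?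

For the energies, what follows is electronic energy at ωB97M-V/def2-TZVP on geometries from B3LYP-D3(BJ)/def2-SVP in the gas phase, with each barrier counted from the separated molecules, wherever nothing else is named. Take the diene with chlorine on C1 and the one with only hydrogen there. The barrier in electronic energy above the separated molecules at ωB97M-V/def2-TZVP//B3LYP-D3(BJ)/def2-SVP in the gas phase for the chloro member, 23.5 kcal/mol, and that for the hydrogen member, 24.2 kcal/mol, are about the same. Turning to the two groups with the nitrogen and with the three fluorines, the barrier in electronic energy above the separated molecules at ωB97M-V/def2-TZVP//B3LYP-D3(BJ)/def2-SVP in the gas phase for the trifluoromethyl member, 22.7 kcal/mol, is higher than that for the nitro member, 20.7 kcal/mol. The remaining member, with its methyl group on C1, comes in with a barrier of 24.4 kcal/mol in electronic energy above the separated molecules at ωB97M-V/def2-TZVP//B3LYP-D3(BJ)/def2-SVP in the gas phase for the methyl member. The spread comes to a range of 3.7 kcal/mol between the lowest and the highest value of the barrier in electronic energy above the separated molecules at ωB97M-V/def2-TZVP//B3LYP-D3(BJ)/def2-SVP in the gas phase in the series.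

The next measure is the bond order, and by bond order is meant the Wiberg bond order in the IAO basis, at B3LYP-D3(BJ)/def2-SVP. Where on the path does the saddle point stand? The transition state is central in all five members. Which share of its change has each new bond made there? For the diene with chlorine on C1, C1-C3 has made 46% of its change in bond order at the transition state of the chloro member, and C4-O2 has made 39% of its change in bond order. With hydrogen on C1, C1-C3 has made 49% of its change in bond order at the transition state of the hydrogen member, and C4-O2 has made 35% of its change in bond order. With the nitro group on C1, C1-C3 has made 44% of its change in bond order at the transition state of the nitro member, and C4-O2 has made 42% of its change in bond order. The trifluoromethyl group brings this: C1-C3 has made 47% of its change in bond order at the transition state of the trifluoromethyl member, and C4-O2 has made 39% of its change in bond order. For the methyl group, C1-C3 has made 48% of its change in bond order at the transition state of the methyl member, and C4-O2 has made 38% of its change in bond order.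

The last measure is a distance, taken on the bond that stands away from the varied group. The optimised structures line the members up in rising order of the length of C4-O2 at the transition state: the nitro member, 1.95 Å; the chloro member, 1.99 Å, and the trifluoromethyl member, 1.99 Å, and the methyl member, 2.01 Å, about the same; the hydrogen member, 2.06 Å. Does the C4-O2 distance at the transition state go along with the barrier here? Among the five members, in every pair that differs in both, the lower barrier in electronic energy above the separated molecules at ωB97M-V/def2-TZVP//B3LYP-D3(BJ)/def2-SVP in the gas phase goes with the shorter C4-O2 distance at the transition state; in one further pair the barrier differs though that distance does not.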